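Which bonds change in the step `C1CC1[C:7]#[N+:5][O-:6].CN(C)[C:4]#[C:1]C>>CN(C)[c:4]1[o:6][n:5][c:7](C2CC2)[c:1]1C`, how high is its barrier, and what allowance does a next step of its class need? C7 of `C1CC1[C:7]#[N+:5][O-:6]` bears a cyclopropyl ring and is triply bonded to N5, which carries the positive formal charge and is bonded to O6, which carries the negative one. In `CN(C)[C:4]#[C:1]C` the triple bond C1-C4 has a methyl group on C1 and a dimethylamino group on C4. As drawn, from left to right, this step is a 1,3-dipolar cycloaddition of a nitrile oxide to an alkyne. Two bonds form: C7-C1 joins the carbon that bears the cyclopropyl ring to the carbon that bears the methyl group, and O6-C4 joins the oxygen to the carbon that bears the dimethylamino group. The triple bonds C7-N5 and C1-C4 each drop to a double bond. At the saddle point the reacting atoms C7, N5, O6, C4 and C1 form a ring of five atoms. The product `CN(C)[c:4]1[o:6][n:5][c:7](C2CC2)[c:1]1C` is an isoxazole without formal charges, with the cyclopropyl ring on C7, the methyl group on C1 and the dimethylamino group on C4. On geometries from B3LYP-D3(BJ)/def2-SVP throughout: electronic energies in the gas phase, with barriers from the complex of the two partners. This step's barrier is 13.9 kcal/mol at B3LYP-D3(BJ)/def2-SVP and 14.0 kcal/mol at B3LYP-D3(BJ)/def2-TZVP: it moves by +0.1 kcal/mol. In its class the 37 steps computed alike have a median move of +0.3 kcal/mol; between -0.3 kcal/mol and +0.9 kcal/mol fall eight of ten moves: this step lies inside that span. At +0.3 kcal/mol the class's median move adds little, so the allowance matters most; on a next step computed alike the B3LYP-D3(BJ)/def2-SVP barrier and the class's median together estimate the barrier that B3LYP-D3(BJ)/def2-TZVP would give, allowance 0.6 kcal/mol: eight of ten or more of the counted steps lay inside. This step's own barriers, 13.9 kcal/mol at B3LYP-D3(BJ)/def2-SVP and 14.0 kcal/mol at B3LYP-D3(BJ)/def2-TZVP, differ by 0.1 kcal/mol; with the median added the sum reads 14.2 kcal/mol and misses by 0.2 kcal/mol: within the allowance; on this step the median added makes the miss larger, not smaller. This step belongs to the 37 steps counted.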